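Notes to self on this cycloaddition. On seeing the structures, the forecaster thought of a dipole adding across a terminal alkene to close a five-membered ring. For naming: partner A is `[CH2:9]=[N+:3]([O-:1])c1ccccc1`, which bears O1, N3 and C9, and partner B is `[CH2:6]=[CH:8]CC#N`, which bears C6 and C8. The whole change as drawn is `c1ccc([N+:3](=[CH2:9])[O-:1])cc1.N#CC[CH:8]=[CH2:6]>>N#CC[C@@H:8]1[CH2:9][N:3](c2ccccc2)[O:1][CH2:6]1`. Two bonds form, C9-C8 and O1-C6. The drawn double bonds C9-N3 and C8-C6 each drop to a single bond. The product is `N#CC[C@H:8]1[CH2:6][O:1][N:3](c2ccccc2)[CH2:9]1`, with the cyanomethyl group on C8.

The reasoning behind the forecast, kept brief. The forecaster reasoned that the cyano group is cut off from the double bond by a saturated carbon, so that the alkene should behave like a plain alkyl-substituted terminal olefin. It reasoned that neither partner was specially activated, so the frontier gap should be middling and the barrier should sit where such cycloadditions usually sit. The forecaster assumed that forming the complex had already paid for bringing the partners together, and that further tightening would add something on top. On geometry, the forecaster pictured the nitrone carbon as the electrophilic end and, probably mistakenly, the internal alkene carbon as the better donor (in such an alkene that is usually the terminal carbon), so that on this picture the carbon-carbon contact should be the tighter one and the carbon-oxygen contact should be the longer one. The forecaster judged the stabilisation of the product to be small, and the transition state was therefore expected to be early, with both new bonds still stretched beyond their final lengths; that reasoning was mistaken, since by Hammond's postulate it is a large stabilisation that points to an early transition state.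

Now the calculation, geometry to begin with. The reacting atoms make a ring of five at the endo saddle point, which has a single imaginary frequency of 387i cm-1. The optimised structure has C9-C8 measuring 2.18 Å at the transition state. The forecast of 2.18 Å for C9-C8 is exactly the calculated value and counts as a hit. For reference, the path ends with C9-C8 measuring 1.55 Å at the product end of the path. The other new contact is O1-C6 measuring 2.15 Å at the transition state. On that length, the forecast of 2.32 Å for O1-C6 is 0.17 Å longer than the calculated value. Its end value is O1-C6 measuring 1.44 Å at the product end of the path.

Next question: how far has the bonding come at the saddle point? A convention to note: the bond orders are of Wiberg's kind, in the IAO basis and the charges are IAO charges, at B3LYP-D3(BJ)/def2-SVP. In these terms C9-C8 stands at 39% of its change in bond order at the transition state, and O1-C6 stands at 34% of its change in bond order. Averaged, the two forming bonds have made 37% of their change in bond order on average. The bonds that give up order stand as C9-N3 with a bond order of 1.34, C8-C6 with a bond order of 1.54 and N3-O1 with a bond order of 1.22. I also want to keep a synchronicity of 0.93 at the transition state, and the fact that along the path the bonds change in one stage. Regarding the position of the saddle point, the blind forecast that the transition state would be early holds: this is an early transition state.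

A note on the frontier orbitals: the gap from the HOMO of partner A to the LUMO of partner B at B3LYP-D3(BJ)/def2-SVP, 5.7 eV, is smaller than the gap from the HOMO of partner B to the LUMO of partner A at B3LYP-D3(BJ)/def2-SVP, 6.3 eV.

Energies come at the end. Convention for these notes: unless something else is named, an energy here is a free energy (harmonic, 1 M) at B3LYP-D3(BJ)/def2-TZVP on geometries from B3LYP-D3(BJ)/def2-SVP in the gas phase, and a barrier is counted from the complex of the two partners. Splitting the electronic barrier into its parts, the 11.8 kcal/mol of electronic energy to distort partner A, the 9.0 kcal/mol of electronic energy to distort partner B and the electronic interaction energy of -19.0 kcal/mol between them add up to the barrier of 1.8 kcal/mol in electronic energy above the separated molecules at B3LYP-D3(BJ)/def2-SVP in the gas phase. Across the whole step the calculation gives a reaction energy in free energy (harmonic, 1 M) between the minima at the two ends of the path at B3LYP-D3(BJ)/def2-TZVP//B3LYP-D3(BJ)/def2-SVP in the gas phase that comes to -16.7 kcal/mol. The climb itself comes out as a barrier of 16.4 kcal/mol in free energy (harmonic, 1 M) above the complex of the two partners at B3LYP-D3(BJ)/def2-TZVP//B3LYP-D3(BJ)/def2-SVP in the gas phase. Against this number, the blind forecast of 22.0 kcal/mol for the barrier in free energy (harmonic, 1 M) above the complex of the two partners at B3LYP-D3(BJ)/def2-TZVP//B3LYP-D3(BJ)/def2-SVP in the gas phase lies 5.6 kcal/mol over the calculated value. On the same geometries the more reliable ωB97M-V/def2-TZVP puts this step's reaction energy about 10 kcal/mol lower than B3LYP-D3(BJ)/def2-TZVP does, which would make it about -27 kcal/mol in free energy.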